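In `CC[C:1](=[O:6])/[CH:2]=[C:3](/C)[O:9][C:4](=O)c1ccccn1>>CC/[C:1]([O:6][C:4](=O)c1ccccn1)=[CH:2]/[C:3](C)=[O:9]`, an ethyl group sits on the carbonyl carbon C1, a methyl group sits on the enol carbon C3, and C2, the carbon between them, bears one hydrogen. The oxygen O9 on C3 carries the acyl carbon C4, itself a carbonyl carbon, whose other neighbour is a pyridine ring, joined through the ring carbon next to the ring nitrogen. The reactant is an open-chain enol ester with a ketone at its other end: O6 is double-bonded to C1, C2 and C3 are joined by a carbon-carbon double bond, and O9 links C3 to C4.

In this step the acyl group passes from one oxygen to the other: O6-C4 forms and O9-C4 breaks. The chain between these two oxygens is rebuilt in the same step: C1-C2 rises to a double bond, C2-C3 drops to a single bond, O6-C1 drops to a single bond, and C3-O9 rises to a double bond. The product is an enol ester formed at the end that bears the ethyl group: O6 now carries the acyl group, and C3 is the carbonyl carbon of an acetyl group.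

We have computed 35 reactions of this reaction's class ourselves and counted them into a card (the numbers of one class's reactions, counted together); as drawn, each of them is a 1,5-shift of an acyl group between the two oxygens of an enol ester of a 1,3-dicarbonyl compound; they all start from an enol formate, acetate or other ester formed at the acetyl group of a 1,3-diketone, or an enol acetate formed at the formyl group of a 3-oxoaldehyde; their size: 14 to 23 non-hydrogen atoms in all. Electronic energies throughout, at ωB97M-V/def2-TZVP//B3LYP-D3(BJ)/def2-SVP in the gas phase; barriers are measured from the minimum at the reactant end of the path. Eight of ten barriers of the card lie between 12.4 kcal/mol and 16.6 kcal/mol; the median is 14.5 kcal/mol. How far the median of the others carries as an estimate, the members show: left out in turn and given it, they are missed by 1.1 kcal/mol on the mean; for 77% of them it lies within two kcal/mol. For this reaction the estimate, the median of the other members, is 14.5 kcal/mol. This reaction's own calculation finds a barrier of 14.2 kcal/mol. Of the card's barriers eight in ten fill a range, and this one lies inside it. At 0.3 kcal/mol too high, the estimate's miss is smaller than the card's mean error of 1.1 kcal/mol. At the saddle point, in eight of ten of the card's reactions O6-C4 measures between 1.67 Å and 1.78 Å; the card's estimate is 1.75 Å, the calculated length 1.67 Å; in eight of ten of the card's reactions O9-C4 measures between 1.68 Å and 1.80 Å; the card's estimate is 1.76 Å, the calculated length 1.67 Å.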